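`c1ccc([C:5]#[N+:6][S-:3])cc1.CC(=O)OCC[C:9]#[CH:1]`

A phenyl ring sits on C5 of the nitrile sulfide, and C5 is joined through N6 to S3, the terminal sulfur. The alkyne carries a hydrogen on C1 and, on C9, a chain of two methylene groups that ends at the oxygen of an acetate ester. The reaction as drawn is `c1ccc([C:5]#[N+:6][S-:3])cc1.CC(=O)OCC[C:9]#[CH:1]>>CC(=O)OCC[c:9]1[c:5](-c2ccccc2)[n:6][s:3][cH:1]1`.

As drawn, from left to right, this step is a 1,3-dipolar cycloaddition of a nitrile sulfide to an alkyne.

Where do the formal charges stand? The nitrile sulfide is drawn with a positive charge on N6 and a negative charge on S3, and with a triple bond between C5 and N6. The alkyne has its triple bond between C9 and C1. The product is drawn with no formal charge.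

Which atoms meet? The two ends of the alkyne differ, so the drawing picks one of two orientations. Two bonds form: C5-C9 joins the carbon bearing the phenyl ring to the alkyne carbon bearing the chain, and S3-C1 joins the sulfur to the alkyne carbon bearing the hydrogen.

What do these bonds close? The product holds a five-membered ring, read round as C9, C5, N6, S3 and C1, with sulfur and nitrogen as neighbours. C5-N6 and C9-C1, the two triple bonds of the reactants, are now bonds of this ring.

Where do the substituents stand in it? The phenyl ring and the chain bearing the ester group lie on neighbouring ring carbons.

As its zero a barrier has the separated molecules; nothing was optimised in a solvent model: the gas-phase geometries are kept, and the energy in such a model is computed on them as they are; the level is B3LYP-D3(BJ)/def2-SVP throughout, and the kind of energy is electronic.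

The barrier of this step is 7.8 kcal/mol in the gas phase, 11.3 kcal/mol in a conductor-like polarizable continuum model of acetonitrile, a shift of +3.5 kcal/mol with the change of medium.

Among the steps counted for the class, 413 in all, the median of the shifts is +2.5 kcal/mol, and +1.9 kcal/mol to +3.8 kcal/mol is the span of eight in ten; this step is one of the counted; it lies within that span.

For a further step that belongs to this class, the barrier in the gas phase plus 2.5 kcal/mol serves as the estimate of the one in the conductor-like model of acetonitrile, the margin being 1.3 kcal/mol (so far does the span reach from its median); what the margin covers is the shift's spread among the counted steps, not a model's error; more than half of the median shift is margin here (1.3 kcal/mol of 2.5 kcal/mol): the direction carries to a further step, the size much less so.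

Carried out on this step, the rule gives 7.8 kcal/mol plus 2.5 kcal/mol, that is 10.3 kcal/mol; computed in the conductor-like model of acetonitrile, the barrier is 11.3 kcal/mol; the two lie 1.0 kcal/mol apart, inside the margin; had nothing been added, 3.5 kcal/mol would lie between the two.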